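Which bonds between the labelled atoms have to be made and broken in `FC(F)c1ccc([C:10]2=[CH:6][C:4](=[O:7])[C:2](=[O:3])[O:9]2)cc1>>FC(F)c1ccc([C:10]([CH:6]=[C:4]=[O:7])=[O:9])cc1.[C-:2]#[O+:3]`, and where does the barrier of this step stand among the steps of its class?

The step drawn here, read from left to right, is a loss of carbon monoxide from a furan-2,3-dione to an alpha-oxoketene.

Two bonds have to break, O9-C2 and C2-C4, and no bond between separate atoms has to be made. Both of these bonds end at C2, so C2 departs from the ring with O3 as `[C-]#[O+]`.

The reactant `[O:7]=[C:4]1[CH:6]=[C:10](c2ccc(C(F)F)cc2)[O:9][C:2]1=[O:3]` holds a five-membered ring of O9, C2, C4, C6 and C10. C2 carries O3 as a carbonyl group and is bonded to the ring oxygen O9. C4 carries O7 as a second carbonyl group, so the two carbonyl carbons C2 and C4 are bonded to each other. C6 bears one hydrogen and is joined to C10 by the one carbon-carbon double bond of the ring. C10 is bonded to O9 and bears a phenyl ring, which has a difluoromethyl group at the position para to C10. The bonds of the phenyl ring and of the difluoromethyl group stand outside the list of bonds that change.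

In the organic product `[O:7]=[C:4]=[CH:6][C:10](=[O:9])c1ccc(C(F)F)cc1` the five-membered ring is open. O9-C10 rises to a double bond, so C10 is now a carbonyl carbon bearing O9, C6 and the phenyl ring. C6-C10 drops to a single bond. C4-C6 rises to a double bond, and C4 now bears double bonds to both C6 and O7, while C6 keeps its hydrogen. C2-O3, drawn as a double bond in the ring, is drawn as a triple bond in carbon monoxide, with a formal negative charge on C2 and a formal positive charge on O3.

The geometries come from B3LYP-D3(BJ)/def2-SVP; the barriers, electronic energies in the gas phase, count from the reactant at its lowest located minimum. From M06-2X/def2-TZVP to ωB97M-V/def2-TZVP this step's barrier goes from 29.0 kcal/mol to 27.8 kcal/mol: by -1.2 kcal/mol. Among the 219 steps of its class computed alike the median move is -1.0 kcal/mol; between -1.5 kcal/mol and -0.4 kcal/mol lie eight of ten: this step lies inside that span. A next step of this class computed alike: its barrier at M06-2X/def2-TZVP plus the class's median, give or take 0.6 kcal/mol, is what to expect at ωB97M-V/def2-TZVP: it held in eight of ten or more of these steps. On this step itself 29.0 kcal/mol with the median added gives 28.0 kcal/mol, 0.2 kcal/mol from the 27.8 kcal/mol at ωB97M-V/def2-TZVP: within that allowance.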